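Notes to self on a four-ring closure. The forecaster could see the two drawn structures, the list of bonds that change, and the method to be used; it could see no energy, no length and no bond order from the calculation.

The structures first. The open form is `N[C:9](=[O:4])/[C:2](O)=[CH:6]/O` and the closed form is `N[C:9]1=[C:2](O)[C@@H:6](O)[O:4]1`. The carbonyl oxygen O4 sits on C9, C9 is joined to C2, and C2 is joined to C6. The new bond C6-O4 forms, so a ring of four atoms closes. In the drawing, C2-C6 drops to a single bond. C9-C2 rises to a double bond. C9-O4 drops to a single bond. C9 carries the amino group, and C2 and C6 each carry a hydroxyl group.

Now the forecast. The forecaster reasoned that a small unsaturated ring should lie above the open conjugated chain in energy. It reasoned that the groups on C9 and C2 would soften that cost and could not remove it. The forecaster concluded that the transition state should therefore look like the product, with the ring almost closed and the forming bond already short. For the barrier, the forecaster argued that the climb should cover the cost of building the ring and the cost of giving up conjugation. It thought the hydroxyl group on C6 would not help the closure, and it thought the amino group would help O4 attack somewhat.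

Then the calculation. On conventions: the charges are IAO charges and the bond orders are of Wiberg's kind, in the IAO basis, at B3LYP-D3(BJ)/def2-SVP. At the saddle point the calculation gives C6-O4 measuring 1.90 Å at the transition state, and the closed ring has C6-O4 measuring 1.50 Å at the product end of the path. For the same bond the calculation gives a C6-O4 bond order of 0.49 at the transition state, and C6-O4 stands at 57% of its change in bond order. The other three ring bonds show a C2-C6 bond order of 1.11, a C9-C2 bond order of 1.39 and a C9-O4 bond order of 1.23. As for the course of the path, along the path the bonds change in one stage. The charges on the two ends of the new bond come next. C6 goes from a charge of 0.01 e on C6 at the reactant end of the path to a charge of 0.24 e on C6 at the transition state. O4 goes from a charge of -0.51 e on O4 at the reactant end of the path to a charge of -0.49 e on O4 at the transition state.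

For the energies, what follows is electronic energy at ωB97M-V/def2-TZVP on geometries from B3LYP-D3(BJ)/def2-SVP in the gas phase wherever nothing else is named, with each barrier counted from the minimum at the reactant end of the path. The calculation gives a barrier of 54.6 kcal/mol in electronic energy above the minimum at the reactant end of the path at ωB97M-V/def2-TZVP//B3LYP-D3(BJ)/def2-SVP in the gas phase. For the whole step it gives a reaction energy of 42.8 kcal/mol in electronic energy between the minima at the two ends of the path at ωB97M-V/def2-TZVP//B3LYP-D3(BJ)/def2-SVP in the gas phase.

The verdicts, item by item. On the length of the forming bond: the blind forecast of 1.95 Å for C6-O4 at the transition state came out 0.05 Å too long, which counts as a hit. On the place of the saddle point along the path: the blind forecast that the transition state would be late does not hold: this is a central transition state. On the height of the climb: the blind forecast of 38.0 kcal/mol for the barrier in electronic energy above the minimum at the reactant end of the path at ωB97M-V/def2-TZVP//B3LYP-D3(BJ)/def2-SVP in the gas phase came out 16.6 kcal/mol too low.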